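`C[C:4](=[CH2:9])[CH3:6].C[C:1](N)=[CH2:3]`

Before any numbers, I look at the drawing. In both reactions `[CH2:9]=[C:4](C)[CH3:6]` is one partner: its methyl carbon C6 carries H6, and its methylene end is C9. The other partner is an alkene with a methylene end, C3, and an internal carbon, C1, that bears a methyl group and one further group. C3-H6 forms, C6-H6 breaks and C1-C9 forms, and at the transition state the reacting atoms form a ring of six atoms. The further group is all that differs: an amino group in `[CH2:3]=[C:1](C)N` and a cyano group in `[CH2:3]=[C:1](C)C#N`. Either way it sits directly on C1, a reacting atom that takes on a new carbon neighbour, and next to C3.

The forecaster reasoned that electron density would flow from the alkene giving up H6 into the empty pi orbital of the alkene carrying the group. A partner poor in electrons should accept that flow well, and one rich in electrons should accept it poorly. The forecaster thought the cyano group would pull the empty orbital down, and it thought the lone pair of the amino group would push that orbital up. The forecaster expected the cyano member to have the lower barrier, and it guessed a figure for the gap.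

The level is ωB97M-V/def2-TZVP//B3LYP-D3(BJ)/def2-SVP in the gas phase and the energies are given in electronic energy, unless something else is named; a barrier is counted from the complex of the two partners. The blind forecast that the cyano member would have the lower barrier holds: the barrier in electronic energy above the complex of the two partners at ωB97M-V/def2-TZVP//B3LYP-D3(BJ)/def2-SVP in the gas phase for the cyano member, 38.9 kcal/mol, is lower than that for the amino member, 45.7 kcal/mol. Set side by side, the barrier in electronic energy above the complex of the two partners at ωB97M-V/def2-TZVP//B3LYP-D3(BJ)/def2-SVP in the gas phase of the cyano member lies 6.8 kcal/mol below that of the amino member. On the size of that gap, the blind forecast of 8.0 kcal/mol for the gap by which the cyano member would lie below the other, both barriers taken in electronic energy above the complex of the two partners at ωB97M-V/def2-TZVP//B3LYP-D3(BJ)/def2-SVP in the gas phase, came out 1.2 kcal/mol too large, which counts as a hit.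

Now to the transition states themselves. Bond orders are Wiberg bond orders in the IAO basis and charges are IAO charges, at B3LYP-D3(BJ)/def2-SVP. The transition state is central in both members.

The bond at the carbon bearing the group is C1-C9, the place to begin. At the transition state of the amino member, C1-C9 is less advanced than C6-H6, and C3-H6 is further along than C1-C9 at the transition state of the amino member. The passage of H6 is the next question. C6-H6 and C3-H6 are about equally far along at the transition state of the amino member, and at the transition state of the cyano member, C6-H6 and C3-H6 are about equally far along.

How evenly do the bonds change? In the calculation, the synchronicity at the transition state of the amino member, 0.80, is smaller than that at the transition state of the cyano member, 0.88. The two members are about the same in the mean share of their change in bond order that the three forming and breaking bonds have made and the charge on H6, all at the transition state. Where does each step end? Computed for the whole step, the reaction energy in electronic energy between the minima at the two ends of the path at ωB97M-V/def2-TZVP//B3LYP-D3(BJ)/def2-SVP in the gas phase for the amino member, -13.5 kcal/mol, is higher than that for the cyano member, -20.1 kcal/mol.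

The charges can be read around the ring, beginning at the carbon that carries the group. The charge on C1 at the transition state of the amino member, 0.17 e, is more positive than that at the transition state of the cyano member, -0.01 e. Its new neighbour C9 comes next, and then C6, the carbon that gives up H6. The charge on C9 at the transition state of the cyano member, -0.27 e, is more positive than that at the transition state of the amino member, -0.35 e, and the charge on C6 at the transition state of the cyano member, -0.33 e, is more positive than that at the transition state of the amino member, -0.40 e. That leaves C3, the carbon that takes up H6. The charge on C3 at the transition state of the amino member, -0.41 e, is more negative than that at the transition state of the cyano member, -0.35 e.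

Does the barrier go along with the charge on C3 in this pair?

In this pair the lower barrier in electronic energy above the complex of the two partners at ωB97M-V/def2-TZVP//B3LYP-D3(BJ)/def2-SVP in the gas phase goes with the less negative charge on C3 at the transition state.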